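The question is how high the barrier of this step is and what that number depends on. In `CC[N:6]=[N+:7]=[N-:1].CC(=O)OCC[C:4]#[CH:9]>>CC[n:6]1[n:7][n:1][cH:9][c:4]1CCOC(C)=O`, N6 carries the ethyl group and N1 is the terminal azide nitrogen. On the alkyne, C4 carries the two-carbon chain that ends in the ester group, and C9 is the alkyne end with its hydrogen. The new bonds are N6-C4 and N1-C9. The product contains a five-membered ring, with the ethyl group and the chain on neighbouring ring atoms.

The step drawn here, read from left to right, is a 1,3-dipolar cycloaddition of an azide to an alkyne.

The forecaster reasoned that neither partner was polarised by its substituent. A linear azide and a linear alkyne would then pay the full price of bending toward the ring. The forecaster expected the two adjacent substituents to add somewhat to the barrier. It also expected a strongly exothermic reaction, since two new sigma bonds would replace pi bonds.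

For the computed numbers, unless the sentence names something else, read every energy as electronic energy at ωB97M-V/def2-TZVP on geometries from B3LYP-D3(BJ)/def2-SVP in the gas phase and every barrier as measured from the separated molecules. The calculation finds a 19.1 kcal/mol barrier in electronic energy above the separated molecules at ωB97M-V/def2-TZVP//B3LYP-D3(BJ)/def2-SVP in the gas phase. The blind forecast of 26.5 kcal/mol for the barrier in electronic energy above the separated molecules at ωB97M-V/def2-TZVP//B3LYP-D3(BJ)/def2-SVP in the gas phase lies 7.4 kcal/mol over the calculated value.

With zero-point energy included, the step shows a 19.9 kcal/mol barrier in electronic energy with zero-point energy above the separated molecules at ωB97M-V/def2-TZVP//B3LYP-D3(BJ)/def2-SVP in the gas phase. The enthalpy of activation is the enthalpy difference between the transition state and the reactants, which takes in the zero-point and thermal energy terms. For this quantity the step has a 19.4 kcal/mol barrier in enthalpy above the separated molecules at ωB97M-V/def2-TZVP//B3LYP-D3(BJ)/def2-SVP in the gas phase. Passing to free energy yields a 32.4 kcal/mol barrier in free energy (harmonic, 1 atm) above the separated molecules at ωB97M-V/def2-TZVP//B3LYP-D3(BJ)/def2-SVP in the gas phase. Another treatment of the low modes yields a 33.4 kcal/mol barrier in free energy (low modes after Grimme, 1 atm) above the separated molecules at ωB97M-V/def2-TZVP//B3LYP-D3(BJ)/def2-SVP in the gas phase. At the other standard state, the harmonic treatment gives a 30.5 kcal/mol barrier in free energy (harmonic, 1 M) above the separated molecules at ωB97M-V/def2-TZVP//B3LYP-D3(BJ)/def2-SVP in the gas phase. The low-mode treatment at that state gives a 31.5 kcal/mol barrier in free energy (low modes after Grimme, 1 M) above the separated molecules at ωB97M-V/def2-TZVP//B3LYP-D3(BJ)/def2-SVP in the gas phase.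

The count can also begin at the minimum where the two partners already sit together. Starting there, the step needs a 23.8 kcal/mol barrier in electronic energy above the complex of the two partners at ωB97M-V/def2-TZVP//B3LYP-D3(BJ)/def2-SVP in the gas phase. The same start carries a 26.7 kcal/mol barrier in free energy (harmonic, 1 M) above the complex of the two partners at ωB97M-V/def2-TZVP//B3LYP-D3(BJ)/def2-SVP in the gas phase. Counted from the complex of the two partners the barrier in electronic energy at B3LYP-D3(BJ)/def2-SVP in the gas phase is 7.1 kcal/mol higher than counted from the separated molecules. One caution: in a basis of this size each partner borrows the other's basis functions once the two are close, which lowers the complex and the transition state by a few kcal/mol against the separated molecules (basis-set superposition).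

The path ends with a -71.4 kcal/mol reaction energy in electronic energy between the minima at the two ends of the path at ωB97M-V/def2-TZVP//B3LYP-D3(BJ)/def2-SVP in the gas phase. The whole reaction has a -76.9 kcal/mol reaction energy in electronic energy between the separate, relaxed molecules of the two sides at ωB97M-V/def2-TZVP//B3LYP-D3(BJ)/def2-SVP in the gas phase. The blind forecast of -60.0 kcal/mol for the reaction energy in electronic energy between the separate, relaxed molecules of the two sides at ωB97M-V/def2-TZVP//B3LYP-D3(BJ)/def2-SVP in the gas phase lies 16.9 kcal/mol over the calculated value.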